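`C[C:3](=[O:8])[C@H:7](C1CCCC1)[SiH3:1]>>C/[C:3]([O:8][SiH3:1])=[CH:7]\C1CCCC1`

`C[C:3](=[O:8])[C@@H:7](c1ccncc1)[SiH3:1]>>C/[C:3]([O:8][SiH3:1])=[CH:7]\c1ccncc1`

The pair shown is made of two reactions of a single class: from left to right as drawn, a 1,3-shift of a silyl group from carbon to oxygen each time.

One change separates the two structures: the group on C7 is a saturated five-carbon ring in the cyclopentyl member and a six-membered ring with one nitrogen in the 4-pyridyl member. On the left-hand side of each reaction stands one molecule, a ketone: C3 has a double bond to O8 and a single bond to C7, and C7 bears one hydrogen, the silyl group through Si1, and the group that varies. The right-hand side is again one molecule, with Si1 on O8 and a double bond between C3 and C7. New on the right: the Si1-O8 bond. Gone: the Si1-C7 bond. C3-O8 drops to a single bond and C7-C3 rises to a double bond. Note for later: the varied group stands on C7 on both sides, attached directly to an atom whose bonds change. On the left that atom is the carbon bearing silicon, on the right an alkene carbon. Each ring is bonded to C7 through one ring carbon; in the 4-pyridyl member the ring nitrogen lies opposite that carbon, further off from the changing bonds.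

Right-hand side less left-hand side, taken between the reactant and the product, each at its lowest located minimum: that is either member's reaction energy; reactants and products keep their gas-phase structures, and the solvent model is applied to these in a single-point calculation; reaction energies are ranked with their signs, the more negative being the lower, and not ranked at 1.0 kcal/mol or less apart; neither the kind of energy nor the level changes: each number is an electronic reaction energy at B3LYP-D3(BJ)/def2-SVP.

For the reaction energy in the gas phase the calculation returns -5.9 kcal/mol for the cyclopentyl member and -8.5 kcal/mol for the 4-pyridyl member; the two differ by 2.6 kcal/mol, with the 4-pyridyl member the lower.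

Taken in a conductor-like polarizable continuum model of toluene, the reaction energy is -4.5 kcal/mol in the cyclopentyl member's case and -7.4 kcal/mol in the 4-pyridyl member's: a difference of 2.9 kcal/mol, and the 4-pyridyl member lies lower.

The difference, the 4-pyridyl member's reaction energy less the cyclopentyl member's, is what a formal exchange would cost or give: the 4-pyridyl member's reaction forwards together with the cyclopentyl member's backwards.

On going from the gas phase to the conductor-like model of toluene the reaction energy of the cyclopentyl member shifts by +1.4 kcal/mol, the one of the 4-pyridyl member by +1.1 kcal/mol; the difference was -2.6 kcal/mol and becomes -2.9 kcal/mol: a change of 0.3 kcal/mol.

For this class the count runs over 196 pairs, which draw on 185 reactions: one reaction energy shifts by 1.0 kcal/mol and a pair's difference by 0.2 kcal/mol (median sizes); in eight pairs out of ten the difference changes by 0.4 kcal/mol at most; for the 145 pairs that can be ranked in the gas phase, the ranking in the conductor-like model of toluene is the same in 143, reversed in none and too close to call in 2; this pair is part of that count.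

For a pair of the class that was not counted, take the difference as it stands in the gas phase and use that value in the conductor-like model of toluene: eight pairs out of ten stay within 0.4 kcal/mol; of the 145 ranked pairs the ranking survives in 143; single reaction energies are shifted at least twice as much, 1.0 kcal/mol against 0.2 kcal/mol in the median; the counts compare one setting with the other and give no verdict on the continuum model.

The rule, applied to this pair, misses by 0.3 kcal/mol, within the 0.4 kcal/mol allowed; and the 4-pyridyl member keeps the lower reaction energy from the gas phase to the conductor-like model of toluene.

How often such an estimate holds was counted on some computed cases of the class; for further cases it may hold less often.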